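The question is how high the barrier of this step stands, and on what that figure depends.

As drawn in `O=[S:7]1(=O)[CH2:9][CH:4]=[CH:5][CH:2]=[C:10](C2OCCO2)[CH2:8]1>>O=[S:7]=O.C1COC([C:10](/[CH:2]=[CH:5]\[CH:4]=[CH2:9])=[CH2:8])O1`, S7 carries two oxygens and sits in a seven-membered ring between the methylene carbons C8 and C9. C8 is bonded to C10, and C10 carries the dioxolane ring through its acetal carbon. C9 is bonded to C4. The ring holds the double bonds C4-C5 and C2-C10, joined by the single bond C5-C2. On the right stand free sulfur dioxide and an open chain with C8 and C9 as terminal methylene carbons. C9-S7 and C8-S7 break. C9-C4, C5-C2 and C10-C8 rise to a double bond, while C4-C5 and C2-C10 drop to a single bond.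

As drawn, from left to right, this step is a cheletropic loss of sulfur dioxide from a 2,7-dihydrothiepine 1,1-dioxide to a hexa-1,3,5-triene whose middle double bond is cis along the chain.

From these structures one would expect the conjugation gained along the open chain to repay part of the cost of breaking two carbon-sulfur bonds. The forecaster reasoned that this repayment should ease the barrier. For the reaction energy, the forecaster reasoned that those two bonds would be traded for the new double-bond character of the triene and the bonding in free sulfur dioxide. It expected the step to end uphill on balance.

The height of the barrier is the first thing to settle. The level is ωB97M-V/def2-TZVP//B3LYP-D3(BJ)/def2-SVP in the gas phase and the energies are given in electronic energy, unless something else is named; a barrier is counted from the reactant at its lowest located minimum. The calculation arrives at a barrier in electronic energy above the reactant at its lowest located minimum at ωB97M-V/def2-TZVP//B3LYP-D3(BJ)/def2-SVP in the gas phase that comes to 36.9 kcal/mol. The blind forecast of 27.0 kcal/mol for the barrier in electronic energy above the reactant at its lowest located minimum at ωB97M-V/def2-TZVP//B3LYP-D3(BJ)/def2-SVP in the gas phase was 9.9 kcal/mol too low.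

The count can also begin elsewhere. The minimum at the reactant end of the path is a starting point of its own, and from there the calculation yields a barrier in electronic energy above the minimum at the reactant end of the path at ωB97M-V/def2-TZVP//B3LYP-D3(BJ)/def2-SVP in the gas phase that comes to 36.6 kcal/mol.

The level of theory is the other thing that varies here, on fixed geometries. On the geometries optimised at B3LYP-D3(BJ)/def2-SVP, the saddle point's and those of the minima on both sides, the barrier in electronic energy above the reactant at its lowest located minimum in the gas phase comes to 20.0 kcal/mol at B3LYP-D3(BJ)/def2-SVP, 22.4 kcal/mol at B3LYP-D3(BJ)/6-31G(d), 31.4 kcal/mol at M06-2X/6-31G(d), 33.6 kcal/mol at M06-2X/def2-TZVP and 36.9 kcal/mol at ωB97M-V/def2-TZVP. Shifts against the level of the geometry come next. Set against B3LYP-D3(BJ)/def2-SVP, B3LYP-D3(BJ)/6-31G(d)//B3LYP-D3(BJ)/def2-SVP raises the barrier, counted from the reactant at its lowest located minimum, by 2.4 kcal/mol, both in electronic energy in the gas phase. Set against B3LYP-D3(BJ)/def2-SVP, M06-2X/6-31G(d)//B3LYP-D3(BJ)/def2-SVP raises the barrier, counted from the reactant at its lowest located minimum, by 11.4 kcal/mol, both in electronic energy in the gas phase. Set against B3LYP-D3(BJ)/def2-SVP, M06-2X/def2-TZVP//B3LYP-D3(BJ)/def2-SVP raises the barrier, counted from the reactant at its lowest located minimum, by 13.6 kcal/mol, both in electronic energy in the gas phase.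

Where the step leads is the remaining question. The path has a 24.6 kcal/mol reaction energy in electronic energy between the minima at the two ends of the path at ωB97M-V/def2-TZVP//B3LYP-D3(BJ)/def2-SVP in the gas phase. The geometry's own level gives a 12.7 kcal/mol reaction energy in electronic energy between the minima at the two ends of the path at B3LYP-D3(BJ)/def2-SVP in the gas phase. The separated products have a 25.0 kcal/mol reaction energy in electronic energy between the separate, relaxed molecules of the two sides at ωB97M-V/def2-TZVP//B3LYP-D3(BJ)/def2-SVP in the gas phase. The blind forecast of 7.0 kcal/mol for the reaction energy in electronic energy between the separate, relaxed molecules of the two sides at ωB97M-V/def2-TZVP//B3LYP-D3(BJ)/def2-SVP in the gas phase was 18.0 kcal/mol too low.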